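The one change between these two reactions lies in a single group: the 3-chlorophenyl member carries a 3-chlorophenyl group where the propanoyl member carries a propanoyl group. In the first, the attached atom is a ring carbon of a chlorinated benzene ring; in the second, it is the carbonyl carbon of a ketone bearing an ethyl group. The two alkynes are `C#CC(C)(C)c1cccc(Cl)c1` and `C#CC(C)(C)C(=O)CC`, and each meets the same partner, `CSO`. As drawn, the 3-chlorophenyl member reacts by `CC(C)(c1cccc(Cl)c1)[C:8]#[CH:6].C[S:3][OH:4]>>CC(C)(c1cccc(Cl)c1)[C:8](=[CH2:6])[S@@:3](C)=[O:4]`, and the propanoyl member by `CCC(=O)C(C)(C)[C:8]#[CH:6].C[S:3][OH:4]>>CCC(=O)C(C)(C)[C:8](=[CH2:6])[S@:3](C)=[O:4]`.

Reading the labels, S3 is bonded to a methyl group and to O4, and O4 holds H4. In the alkyne, C6 bears one hydrogen and C8 bears a carbon with two methyl groups. Two bonds form and one breaks: C8-S3 forms, C6-H4 forms, and O4-H4 breaks. C6-C8, drawn triple in the alkyne, is drawn double in the product, and S3 and O4 remain bonded to one another, their bond going from single to double as drawn.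

The varied group is attached to the carbon with the two methyl groups. One carbon stands between the group and C8, and no atom of the group gains or loses a bond. Three questions are open. What does a group in this position do to the barrier? What do the reacting bonds look like at each transition state? Where does each step end?

What follows is electronic energy at ωB97M-V/def2-TZVP on geometries from B3LYP-D3(BJ)/def2-SVP in the gas phase wherever nothing else is named, with each barrier counted from the separated molecules. For this pair of alkynes, going from the 3-chlorophenyl member to the propanoyl member raises the barrier in electronic energy above the separated molecules at ωB97M-V/def2-TZVP//B3LYP-D3(BJ)/def2-SVP in the gas phase by 2.1 kcal/mol, from 9.5 kcal/mol to 11.6 kcal/mol.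

Now the two transition states. By bond order is meant the Wiberg bond order in the IAO basis, at B3LYP-D3(BJ)/def2-SVP. The varied group lies on the C8 side of the alkyne. The bond to ask about next is C8-S3, then the two bonds of the moving hydrogen, O4-H4 and C6-H4. The two members are about the same in the mean share of their change in bond order that the three forming and breaking bonds have made, the share of its change in bond order that C6-H4 has made, the share of its change in bond order that C8-S3 has made, the share of its change in bond order that O4-H4 has made and the synchronicity, all at the transition state.

Each member also has its own account of the hydrogen moving from O4 to C6. There, at the transition state of the 3-chlorophenyl member, O4-H4 and C6-H4 are about equally far along. Likewise, O4-H4 and C6-H4 are about equally far along at the transition state of the propanoyl member. As for the place of the saddle point on the path, the transition state is central in both members.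

Both products carry the varied group unchanged, with sulfur now on C8 and a terminal methylene at C6. Where each step ends is a matter of energy: the reaction energy in electronic energy between the separate, relaxed molecules of the two sides at ωB97M-V/def2-TZVP//B3LYP-D3(BJ)/def2-SVP in the gas phase for the propanoyl member, -29.8 kcal/mol, is higher than that for the 3-chlorophenyl member, -30.9 kcal/mol.

Last come the barriers from the method that supplied the geometries: the barrier in electronic energy above the separated molecules at B3LYP-D3(BJ)/def2-SVP in the gas phase for the propanoyl member, 4.8 kcal/mol, is higher than that for the 3-chlorophenyl member, 3.2 kcal/mol.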